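Start with the drawing, and keep your eye on the five-membered ring of `Cc1ccc([C:3]2=[CH:2][CH:5]=[CH:4][C@@H:6]2[SiH3:1])cc1`. The silyl group, Si1, stands on C6, the one saturated ring carbon, and C6 also carries a hydrogen. Next to C6 you find two ring carbons, C3 and C4. C3 bears the tolyl group, C4 bears a hydrogen, and the ring has its two double bonds at C3-C2 and C5-C4.

Where can the silicon go? To either neighbour of C6, and there lies the fork. Path 1 is `Cc1ccc([C:3]2=[CH:2][CH:5]=[CH:4][C@@H:6]2[SiH3:1])cc1>>Cc1ccc([C:3]2=[CH:6][C@@H:4]([SiH3:1])[CH:5]=[CH:2]2)cc1`. Here Si1-C6 breaks and Si1-C4 forms, C6-C3 and C5-C2 rise to double bonds, and C4-C5 and C2-C3 drop to single bonds. The tolyl group stays on a doubly bonded carbon, C3. Path 2 is `Cc1ccc([C:3]2=[CH:2][CH:5]=[CH:4][C@H:6]2[SiH3:1])cc1>>Cc1ccc([C@:3]2([SiH3:1])[CH:2]=[CH:5][CH:4]=[CH:6]2)cc1`. Here Si1-C6 breaks as well, but Si1-C3 forms, C6-C4 and C2-C5 rise to double bonds, and C3-C2 and C5-C4 drop to single bonds. Now C3 holds the silyl group, the tolyl group and its two ring neighbours, and no hydrogen. Each path, you notice, breaks the same bond and forms one new bond to silicon; only the receiving carbon differs. The reactants drawn for the two paths are mirror images, but either enantiomer can take either path.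

What would you expect from these drawings alone? The forecaster reasoned that the silyl group on path 2 would have to settle onto a carbon already holding an aryl ring. It thought that the silyl hydrogens and the tolyl ring would be forced together at the bridging geometry. The forecaster argued that the tolyl group on path 2 would be pulled out of conjugation, and that path 1 would keep it conjugated with the diene. The forecaster expected that path 1 would have the lower barrier, and that a definite gap would separate the two barriers.

Energies are given in electronic energy at ωB97M-V/def2-TZVP//B3LYP-D3(BJ)/def2-SVP in the gas phase, unless something else is named, and a barrier is counted from the reactant at its lowest located minimum. The blind forecast that path 1 would have the lower barrier holds: the barrier in electronic energy above the reactant at its lowest located minimum at ωB97M-V/def2-TZVP//B3LYP-D3(BJ)/def2-SVP in the gas phase on path 1, 12.8 kcal/mol, is lower than that on path 2, 14.4 kcal/mol. On the size of the gap, the blind forecast of 2.5 kcal/mol for the gap by which path 1 would lie below the other, both barriers taken in electronic energy above the reactant at its lowest located minimum at ωB97M-V/def2-TZVP//B3LYP-D3(BJ)/def2-SVP in the gas phase, came out 0.9 kcal/mol too large, which counts as a hit. Path 1 is favoured over path 2, of the paths computed, and the barrier in electronic energy above the reactant at its lowest located minimum at ωB97M-V/def2-TZVP//B3LYP-D3(BJ)/def2-SVP in the gas phase of path 2 lies 1.6 kcal/mol above that of path 1.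

Now look inside the two saddle points. By bond order is meant the Wiberg bond order in the IAO basis, by charge the IAO charge, at B3LYP-D3(BJ)/def2-SVP. How far has the new bond to silicon come? Si1-C4 stands at 52% of its change in bond order at the transition state of path 1, and Si1-C3 stands at 53% of its change in bond order at the transition state of path 2. The transition state is central in both paths. On the bond being given up and on the migrating silicon, the two paths are about the same in the share of its change in bond order that Si1-C6 has made, the charge on Si1 and the charge on C6, all at the transition state.

What differs, then? Look at the receiving carbons, and you read -0.25 e on C4 at the transition state of path 1 beside -0.10 e on C3 at the transition state of path 2. And what about the two products? The reaction energy in electronic energy between the separate, relaxed molecules of the two sides at ωB97M-V/def2-TZVP//B3LYP-D3(BJ)/def2-SVP in the gas phase on path 2, 5.4 kcal/mol, is higher than that on path 1, 0.8 kcal/mol. One last look, at the level used for the geometries: the barrier in electronic energy above the reactant at its lowest located minimum at B3LYP-D3(BJ)/def2-SVP in the gas phase on path 1, 14.9 kcal/mol, is lower than that on path 2, 17.0 kcal/mol.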